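The forecaster's first thought went to the two molecules on the left of the drawing. The drawing is `[CH2:3]=[NH+:8][CH2-:1].CCC/[CH:7]=[CH:5]\C>>CCC[C@@H:7]1[CH2:1][NH:8][CH2:3][C@@H:5]1C`.

As drawn, from left to right, this step is a 1,3-dipolar cycloaddition of an azomethine ylide to an alkene.

Partner A is `[CH2:3]=[NH+:8][CH2-:1]`, which bears C1, C3 and N8, and partner B is `C/[CH:5]=[CH:7]\CCC`, which bears C5 and C7. Two bonds form, C3-C5 and C1-C7, and the ring of the product has five atoms, with N8 standing between C1 and C3.

What could be said of the height of the climb from these structures alone? The forecaster judged partner A to be very reactive because it pictured a small gap between the frontier orbitals and no stabilizing substituent. It concluded that the barrier toward a plain alkyl-substituted alkene should be low. The two alkyl groups of partner B were thought to add only a small amount to that barrier.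

And what of the shape at the top? The forecaster reasoned that making two strong carbon-carbon bonds from so reactive a dipole would release a great deal of energy. From that it inferred an early transition state with long forming bonds. The forecaster concluded that both should stay well above the length of a finished single bond. The forecaster assumed that C1-C7 would be a little longer than C3-C5 because of the propyl chain on C7.

Now the energies, which need a common footing: unless something else is named, barriers are counted from the separated molecules and given in enthalpy, in the gas phase, at B3LYP-D3(BJ)/def2-TZVP//B3LYP-D3(BJ)/def2-SVP. The whole step comes with a -53.8 kcal/mol reaction energy in enthalpy between the separate, relaxed molecules of the two sides at B3LYP-D3(BJ)/def2-TZVP//B3LYP-D3(BJ)/def2-SVP in the gas phase.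

How high is the climb to the saddle point? The calculation gives a 3.6 kcal/mol barrier in enthalpy above the separated molecules at B3LYP-D3(BJ)/def2-TZVP//B3LYP-D3(BJ)/def2-SVP in the gas phase. The blind forecast of 9.0 kcal/mol for the barrier in enthalpy above the separated molecules at B3LYP-D3(BJ)/def2-TZVP//B3LYP-D3(BJ)/def2-SVP in the gas phase turned out 5.4 kcal/mol too high.

What do the two partners pay to take up their shapes at that point? Partner A carries an electronic distortion energy of partner A of 6.1 kcal/mol at B3LYP-D3(BJ)/def2-SVP in the gas phase. Partner B carries an electronic distortion energy of partner B of 5.3 kcal/mol at B3LYP-D3(BJ)/def2-SVP in the gas phase. The contact between them then appears as an electronic interaction energy of -11.2 kcal/mol between the two distorted partners at the transition state at B3LYP-D3(BJ)/def2-SVP in the gas phase.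

Which motion carries the system over the top? The structure there has a single imaginary frequency of 299i cm-1. In that mode, C3-C5 makes up 52% of the stretching of the two forming bonds in the imaginary mode, and C1-C7 makes up 48% of the stretching of the two forming bonds in the imaginary mode.

How long are the forming bonds at this point? The optimised structure has C3-C5 at 2.48 Å at the transition state. The forecast of 2.27 Å for C3-C5 turned out 0.21 Å too short. For the other forming bond it has C1-C7 at 2.48 Å. The forecast of 2.30 Å for C1-C7 turned out 0.18 Å too short. The finished ring supplies the yardstick, with C3-C5 at 1.57 Å at the product end of the path and C1-C7 at 1.54 Å.

Charges and bond orders need a definition next: by bond order is meant the Wiberg bond order in the IAO basis, by charge the IAO charge, at B3LYP-D3(BJ)/def2-SVP.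

Does charge pass between the partners on the way up? Partner A has given up 0.10 e of charge at the transition state. On the other side of the new contacts, partner B has taken up 0.10 e of charge at the transition state.

How far have the bonds come at the saddle point? The computed structure has C3-C5 with a bond order of 0.25 at the transition state and C1-C7 with a bond order of 0.25. Inside partner B there stands C5-C7 with a bond order of 1.65. Inside partner A there stand C3-N8 with a bond order of 1.34 and N8-C1 with a bond order of 1.34. On average the two forming bonds stand at 24% of their change in bond order. The blind forecast that the transition state would be early holds: the saddle point is early. For steps of this kind the more reliable ωB97M-V/def2-TZVP puts the reaction energy about 14 kcal/mol lower than B3LYP-D3(BJ)/def2-TZVP does, which would make it about -68 kcal/mol in enthalpy for this step.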